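`COC(=O)Oc1cccc([C:9]#[N+:6][S-:4])c1.Cl[C:1]#[CH:5]`

Two bonds have to be made: C9-C5 forms and S4-C1 forms. Nothing gets cut outright, as drawn. C9-N6 and C5-C1, the two triple bonds of the starting materials, stay in place as atom pairs, and in the product each is drawn as a ring bond and no longer as a triple bond.

Molecule one, for my notes: `COC(=O)Oc1cccc([C:9]#[N+:6][S-:4])c1`. The reacting part is a three-atom chain: C9 is triple-bonded to N6, and S4 sits on N6. N6 carries the formal plus charge, S4 the formal minus charge. C9 has one further substituent, a benzene ring. That ring also bears a methyl carbonate group, attached through an oxygen atom, meta to the ring carbon that holds C9. The carbonate carbon has a doubly bonded oxygen, a methoxy group and the oxygen leading to the ring. None of these atoms has a label, and no bond in the group changes.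

Molecule two is chloroacetylene, `Cl[C:1]#[CH:5]`. It is just two carbons joined by a triple bond: C1 bears the chlorine and C5 bears the hydrogen.

The product is an isothiazole, `COC(=O)Oc1cccc(-[c:9]2[n:6][s:4][c:1](Cl)[cH:5]2)c1`, a five-membered ring of three carbons, one nitrogen and one sulfur. Going round it, the atoms run C9, N6, S4, C1, C5 and back to C9. The nitrogen-sulfur bond of the chain stays and is now a ring bond. Where everything ends up: the benzene ring stays on C9, next to N6, with the methyl carbonate group still meta. The chlorine stays on C1, the ring carbon next to S4. The hydrogen stays on C5, the ring position between C1 and C9.

41 reactions that we have computed ourselves make up a card of this reaction's class: each, as drawn, a 1,3-dipolar cycloaddition of a nitrile sulfide to an alkyne, each with a path that joins its two ends; all of them are computed here along the path that bonds the substituted carbon of the alkyne to the sulfur end of the dipole, and pair a nitrile sulfide with a terminal alkyne; the same holds of this reaction, which is not one of them. At ωB97M-V/def2-TZVP//B3LYP-D3(BJ)/def2-SVP in the gas phase, all energies are electronic; a barrier counts from the separated molecules. Eight of ten barriers of the card lie between 5.6 kcal/mol and 11.5 kcal/mol; the median, 8.4 kcal/mol, is the estimate for this reaction. As an estimate for a member left out, the median of the others has a mean absolute error of 1.9 kcal/mol; for 44% of the members it lies within two kcal/mol. This reaction's calculated barrier is 11.2 kcal/mol. That lies inside the span of the card's middle eight tenths. At 2.8 kcal/mol too low, the estimate's miss is larger than the card's mean error of 1.9 kcal/mol. At the saddle point, C9-C5 measures 2.16 Å to 2.36 Å in eight of ten of the card's reactions; the estimate, their median, is 2.24 Å, the calculated length 2.31 Å, 0.07 Å apart; S4-C1 measures 2.71 Å to 3.32 Å in eight of ten of the card's reactions; the estimate, their median, is 2.85 Å, the calculated length 2.77 Å, 0.08 Å apart. S4-C1 is the longer of the two forming bonds in the card's estimate and in the calculation alike. Judged by how far the bond changes have come, the transition state is early.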